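The bonds that have to break in `COC(OC)[C@@:2]1(C)[CH2:9][N:6](C)[C:1]1=O>>COC(OC)[C:2](C)=[CH2:9].C[N:6]=[C:1]=O` are C2-C1 and C9-N6, and no new pair of atoms is joined. As drawn, from left to right, this step is a [2+2] cycloreversion of a beta-lactam to an alkene and an isocyanate. The reactant `COC(OC)[C@@:2]1(C)[CH2:9][N:6](C)[C:1]1=O` has a four-membered ring of C1, N6, C9 and C2. C1 is the carbonyl carbon, bonded to N6 and C2 within the ring. N6 carries a methyl group, and C9 is a methylene carbon between N6 and C2. C2 is a quaternary stereocentre: outside the ring it bears a methyl group and a dimethoxymethyl group. The two breaking bonds share no atom, so the ring parts into two fragments of two ring atoms each. In one fragment, C2-C9 rises to a double bond: the alkene `[CH2:9]=[C:2](C)C(OC)OC` has a methylene end at C9, and C2 is a stereocentre no longer. In the other, N6-C1 rises to a double bond: in the isocyanate `C[N:6]=[C:1]=O`, C1 now bears two double bonds, one of them to N6.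
The geometries come from B3LYP-D3(BJ)/def2-SVP; the barriers, electronic energies in the gas phase, count from the reactant at its lowest located minimum. Between B3LYP-D3(BJ)/def2-SVP and ωB97M-V/def2-TZVP this step's barrier moves by +2.1 kcal/mol: from 57.2 kcal/mol to 59.3 kcal/mol. The moves of 46 steps computed alike in its class have the median +2.3 kcal/mol; eight of ten of those steps lie between +1.4 kcal/mol and +4.7 kcal/mol: this step lies inside that span. A median move of +2.3 kcal/mol is less than the scatter around it: the allowance counts for more than the median; what carries over to a next step computed alike is the barrier at B3LYP-D3(BJ)/def2-SVP plus the class's median, with an allowance of 2.4 kcal/mol, as an estimate of the barrier at ωB97M-V/def2-TZVP: in the class itself that held for eight of ten or more of the steps. If nothing is added, this step's barrier at B3LYP-D3(BJ)/def2-SVP is 2.1 kcal/mol off the one at ωB97M-V/def2-TZVP; the class's median added gives a sum of 59.5 kcal/mol, 0.2 kcal/mol away: within the allowance. This step is not among the 46 steps counted.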